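Let us begin with what is drawn on the board. On one side we have the alkene `[CH2:1]=[C:9](C)c1cccnc1`: C9 carries a methyl group and a pyridine ring, and C1 is a bare methylene end. On the other side stands `FC(F)(F)[C:2]#[N+:3][S-:6]`, with a trifluoromethyl group on C2, or `[CH:2]#[N+:3][S-:6]`, with a hydrogen on that same carbon. In both, C2 is joined to N3 and N3 to S6, and C2 and S6 are the two ends of the chain. Two bonds form, C2-C1 and S6-C9. The one change we have made sits directly on an atom that gains a bond.

What can we say from the structures alone? The forecaster reasoned that the strongly withdrawing trifluoromethyl group would pull down both frontier orbitals of that chain. It expected the filled orbital of the alkene to interact more strongly with the lowered empty orbital. It thought the added size at C2 would count for little against the bare C1. It reasoned that the small hydrogen member would need only slight distortion. The forecaster concluded that the trifluoromethyl member should have the lower barrier, and it guessed a size for the gap from that weighing.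

For the energies, barriers are counted from the separated molecules; unless something else is named they are given in electronic energy, in the gas phase, at ωB97M-V/def2-TZVP//B3LYP-D3(BJ)/def2-SVP. The blind forecast that the trifluoromethyl member would have the lower barrier holds: the barrier in electronic energy above the separated molecules at ωB97M-V/def2-TZVP//B3LYP-D3(BJ)/def2-SVP in the gas phase for the hydrogen member, 9.2 kcal/mol, is higher than that for the trifluoromethyl member, 4.4 kcal/mol. On the size of the gap, the blind forecast of 2.0 kcal/mol for the gap by which the trifluoromethyl member would lie below the other, both barriers taken in electronic energy above the separated molecules at ωB97M-V/def2-TZVP//B3LYP-D3(BJ)/def2-SVP in the gas phase, came out 2.8 kcal/mol too small. Side by side, the barrier in electronic energy above the separated molecules at ωB97M-V/def2-TZVP//B3LYP-D3(BJ)/def2-SVP in the gas phase of the trifluoromethyl member lies 4.8 kcal/mol below that of the hydrogen member.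

Now we turn to the two transition states. The charges are IAO charges and the bond orders are of Wiberg's kind, in the IAO basis, at B3LYP-D3(BJ)/def2-SVP. The transition state is early in both members. The group stands on C2, and C2-C1 is the new bond at that end of the chain. We ask about that carbon now: the charge on C2 at the transition state of the trifluoromethyl member, 0.02 e, is more positive than that at the transition state of the hydrogen member, -0.06 e. The other new bond is S6-C9. At the sulfur, the charge on S6 at the transition state of the trifluoromethyl member, 0.03 e, is more positive than that at the transition state of the hydrogen member, -0.01 e. For the remaining features of these structures, the two members are about the same in the mean share of their change in bond order that the two forming bonds have made, the charge on C1, the charge on C9 and the synchronicity, all at the transition state.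

Where does the step end? Each product is a five-membered ring, `C[C@]1(c2cccnc2)CC(C(F)(F)F)=NS1` and `C[C@@]1(c2cccnc2)CC=NS1`, and for this pair the reaction energy in electronic energy between the separate, relaxed molecules of the two sides at ωB97M-V/def2-TZVP//B3LYP-D3(BJ)/def2-SVP in the gas phase for the hydrogen member, -50.7 kcal/mol, is higher than that for the trifluoromethyl member, -59.5 kcal/mol. One last pair of barriers goes on the board: the barrier in electronic energy above the separated molecules at B3LYP-D3(BJ)/def2-SVP in the gas phase for the trifluoromethyl member, -2.2 kcal/mol, is lower than that for the hydrogen member, 2.9 kcal/mol.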